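In `C[C@@H:7]1[O:4][C:2](=O)[CH2:3][CH:9]=[C:5]1c1cccc(C(F)(F)F)c1>>C/[CH:7]=[C:5](\c1cccc(C(F)(F)F)c1)[CH:9]=[CH2:3].O=[C:2]=[O:4]` two bonds have to break, C3-C2 and C7-O4. The ring of `C[C@@H:7]1[O:4][C:2](=O)[CH2:3][CH:9]=[C:5]1c1cccc(C(F)(F)F)c1` has six atoms: C7, O4, C2, C3, C9 and C5. C2 carries the carbonyl oxygen, C5 the aryl ring with its trifluoromethyl group, and C7 the methyl group. Loss of C3-C2 and C7-O4 frees C2 and O4 from the ring as `O=[C:2]=[O:4]`, and O4-C2 rises to a double bond. The ring carbons C3, C9, C5 and C7 remain as the chain of `[CH2:3]=[CH:9]/[C:5](=[CH:7]/C)c1cccc(C(F)(F)F)c1`. In that chain C3-C9 rises to a double bond, C5-C7 rises to a double bond and C9-C5 drops to a single bond. The step drawn here, read from left to right, is a retro-hetero-Diels-Alder loss of carbon dioxide from a 3,6-dihydro-2-pyranone to a diene.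

How high is the barrier to this loss, and how far does its value differ from one level of theory to the next? The saddle point and the minima on both sides were optimised at B3LYP-D3(BJ)/def2-SVP in the gas phase, and each further level is a single point on those geometries. Energies are given in electronic energy at B3LYP-D3(BJ)/def2-SVP in the gas phase, unless something else is named, and a barrier is counted from the reactant at its lowest located minimum.

The shifts come first, one level at a time. Set against B3LYP-D3(BJ)/def2-SVP, B3LYP/6-31G(d)//B3LYP-D3(BJ)/def2-SVP moves the barrier, counted from the reactant at its lowest located minimum, by 0.1 kcal/mol, which counts as about the same, both in electronic energy in the gas phase. Next comes a level with a new functional and a new basis set: set against B3LYP-D3(BJ)/def2-SVP, M06-2X/def2-TZVP//B3LYP-D3(BJ)/def2-SVP raises the barrier, counted from the reactant at its lowest located minimum, by 6.5 kcal/mol, both in electronic energy in the gas phase. The basis set stays for the level after it: set against B3LYP-D3(BJ)/def2-SVP, ωB97M-V/def2-TZVP//B3LYP-D3(BJ)/def2-SVP raises the barrier, counted from the reactant at its lowest located minimum, by 5.2 kcal/mol, both in electronic energy in the gas phase. The series closes with one further functional and its own basis set: set against B3LYP-D3(BJ)/def2-SVP, ωB97X-D/6-311+G(d,p)//B3LYP-D3(BJ)/def2-SVP raises the barrier, counted from the reactant at its lowest located minimum, by 3.1 kcal/mol, both in electronic energy in the gas phase.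

Now the barriers themselves, in that order of levels. The starting point is a barrier of 37.0 kcal/mol in electronic energy above the reactant at its lowest located minimum at B3LYP-D3(BJ)/def2-SVP in the gas phase. The first single point gives a barrier of 37.0 kcal/mol in electronic energy above the reactant at its lowest located minimum at B3LYP/6-31G(d)//B3LYP-D3(BJ)/def2-SVP in the gas phase. Next stands a barrier of 43.6 kcal/mol in electronic energy above the reactant at its lowest located minimum at M06-2X/def2-TZVP//B3LYP-D3(BJ)/def2-SVP in the gas phase. The series continues with a barrier of 42.3 kcal/mol in electronic energy above the reactant at its lowest located minimum at ωB97M-V/def2-TZVP//B3LYP-D3(BJ)/def2-SVP in the gas phase. It closes with a barrier of 40.1 kcal/mol in electronic energy above the reactant at its lowest located minimum at ωB97X-D/6-311+G(d,p)//B3LYP-D3(BJ)/def2-SVP in the gas phase.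

How do the two sides of the equation compare? The calculation assigns the step a 3.9 kcal/mol reaction energy in electronic energy between the separate, relaxed molecules of the two sides at B3LYP-D3(BJ)/def2-SVP in the gas phase. The first single point yields a 0.7 kcal/mol reaction energy in electronic energy between the separate, relaxed molecules of the two sides at B3LYP/6-31G(d)//B3LYP-D3(BJ)/def2-SVP in the gas phase. The next entry is a 2.8 kcal/mol reaction energy in electronic energy between the separate, relaxed molecules of the two sides at M06-2X/def2-TZVP//B3LYP-D3(BJ)/def2-SVP in the gas phase. Then comes a 3.1 kcal/mol reaction energy in electronic energy between the separate, relaxed molecules of the two sides at ωB97M-V/def2-TZVP//B3LYP-D3(BJ)/def2-SVP in the gas phase. The series ends with a 1.5 kcal/mol reaction energy in electronic energy between the separate, relaxed molecules of the two sides at ωB97X-D/6-311+G(d,p)//B3LYP-D3(BJ)/def2-SVP in the gas phase.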